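`CN(C)C(=O)[CH:7]=[N+:6]=[N-:2].COC[C:3]#[CH:4]`

What does one dimethylcarbamoyl group on C7 do to the barrier of this ring closure? I start from the drawing, `CN(C)C(=O)[CH:7]=[N+:6]=[N-:2].COC[C:3]#[CH:4]>>COC[C:3]1=[CH:4][C@H:7](C(=O)N(C)C)[N:6]=[N:2]1`. Three atoms, C7, N6 and N2, meet the triple bond between C3 and C4. Two bonds form, C7-C4 and N2-C3. A ring of five atoms closes. Now the comparison. The partner of `C#CCOC` is `CN(C)C(=O)[CH:7]=[N+:6]=[N-:2]` in the dimethylcarbamoyl member and `[CH2:7]=[N+:6]=[N-:2]` in the hydrogen member. Only the group on C7 differs. I note its place: it stands directly on a reacting atom, one that gains a bond. That gives me three questions. Does the barrier change? Do the new bonds stand at different stages at the transition state? Does the end of the step shift?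

I take the barrier now. One convention stands over every energy: the level is ωB97M-V/def2-TZVP//B3LYP-D3(BJ)/def2-SVP in the gas phase, the energies are given in electronic energy and a barrier is counted from the separated molecules, unless something else is named. In the calculation, going from the hydrogen member to the dimethylcarbamoyl member raises the barrier in electronic energy above the separated molecules at ωB97M-V/def2-TZVP//B3LYP-D3(BJ)/def2-SVP in the gas phase by 4.1 kcal/mol, from 14.7 kcal/mol to 18.8 kcal/mol.

Next, the transition state of each member. The reacting atoms form a ring of five atoms in both. In the dimethylcarbamoyl member, the non-reacting carbonyl group on C7 is s-trans, with its oxygen on the side of its bond to C7 away from the double bond C7-N6. The group sits on C7. I ask about C7-C4 now. Then I go to the other end of the ring and ask about N2-C3. For the progress of each bond I need a yardstick: the bond orders are of Wiberg's kind, in the IAO basis, at B3LYP-D3(BJ)/def2-SVP. I compare the two members bond by bond. The two members are about the same in the mean share of their change in bond order that the two forming bonds have made, the share of its change in bond order that C7-C4 has made, the share of its change in bond order that N2-C3 has made and the synchronicity, all at the transition state. And the position along the path? In the calculation, the transition state is early in both members.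

I move to the end of the step. The product `COC[C:3]1=[CH:4][C@H:7](C(=O)N(C)C)[N:6]=[N:2]1` carries the group on C7 of the finished ring, and `COCC1=CCN=N1` has a plain methylene unit there. Comparing the two products with their starting molecules, the reaction energy in electronic energy between the separate, relaxed molecules of the two sides at ωB97M-V/def2-TZVP//B3LYP-D3(BJ)/def2-SVP in the gas phase for the hydrogen member, -58.9 kcal/mol, is lower than that for the dimethylcarbamoyl member, -51.9 kcal/mol.

One check remains: the barriers at the level of the geometries. I put them beside the figures I already have. For that level, the barrier in electronic energy above the separated molecules at B3LYP-D3(BJ)/def2-SVP in the gas phase for the hydrogen member, 11.3 kcal/mol, is lower than that for the dimethylcarbamoyl member, 14.0 kcal/mol.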